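Notes on one step, forecast against calculation. What the forecaster could see: the two structures, the bonds that change, the level, the medium and the questions asked. What it could not see: any number from the calculation, so every length and energy it named was a guess from the drawing.

The step as drawn: `c1cc(C2OCCO2)c[c:6]([N+:5]#[C-:3])c1>>c1cc(C2OCCO2)c[c:6]([C:3]#[N:5])c1`. As drawn, from left to right, this step is a rearrangement of an isocyanide to a nitrile.

Reading the structures: C6 is a carbon of the benzene ring, and in the reactant it carries N5, which carries the terminal C3. As drawn, N5 has a formal plus charge and C3 a formal minus charge. A five-membered ring with two oxygens hangs on the ring carbon meta to C6. The product has C3 on C6 and N5 in the terminal position, so C6-C3 forms and C6-N5 breaks.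

Now the forecaster's line of thought. It pictured the aryl group shifting across the carbon-nitrogen triple bond, with C6 bridging C3 and N5 in a triangular transition state. The forecaster reasoned that this shift would demand a severely bent triple bond. It argued that the pi system of the ring could help stabilize the bridged arrangement. The barrier was expected to come from that bending, and the forecaster committed to a single figure for it.

For the geometry, the forecaster expected C6 to sit roughly equidistant from C3 and N5. It expected C6 to stay somewhat closer to N5 since the transition state should keep more of the reactant bonding than of the product bonding. Both C6-N5 and C6-C3 were expected to be stretched beyond their ordinary lengths. The forecaster concluded that this near-symmetric geometry would make the transition state central.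

Over to the calculation, energies to begin with. Convention for these notes: unless something else is named, an energy here is an electronic energy at ωB97M-V/def2-TZVP on geometries from B3LYP-D3(BJ)/def2-SVP in the gas phase, and a barrier is counted from the minimum at the reactant end of the path. The climb for this step comes out as a barrier of 37.2 kcal/mol in electronic energy above the minimum at the reactant end of the path at ωB97M-V/def2-TZVP//B3LYP-D3(BJ)/def2-SVP in the gas phase. The blind forecast of 38.0 kcal/mol for the barrier in electronic energy above the minimum at the reactant end of the path at ωB97M-V/def2-TZVP//B3LYP-D3(BJ)/def2-SVP in the gas phase came out 0.8 kcal/mol too high, which counts as a hit. Next comes a -19.7 kcal/mol reaction energy in electronic energy between the minima at the two ends of the path at ωB97M-V/def2-TZVP//B3LYP-D3(BJ)/def2-SVP in the gas phase. The path runs in one stage.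

Geometry now, with the bond to nitrogen. The path opens with a C6-N5 distance of 1.38 Å at the reactant end of the path and reaches a C6-N5 distance of 1.79 Å at the transition state. The forecast of 1.80 Å for C6-N5 came out 0.01 Å too long, which counts as a hit.

Over on the new bond to carbon, the computed structures have a C6-C3 distance of 1.44 Å at the product end of the path and a C6-C3 distance of 1.64 Å at the transition state. The forecast of 1.85 Å for C6-C3 came out 0.21 Å too long.

Electrons next. For the record, the charges are IAO charges and the bond orders are of Wiberg's kind, in the IAO basis, at B3LYP-D3(BJ)/def2-SVP. The ring carbon carries a charge of 0.09 e on C6 at the reactant end of the path and a charge of 0.10 e on C6 at the transition state. The nitrogen shows a charge of -0.10 e on N5 at the reactant end of the path and a charge of -0.17 e on N5 at the transition state. At the other end of the group, the calculation has a charge of -0.08 e on C3 at the reactant end of the path and a charge of -0.07 e on C3 at the transition state.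

What about the bonds themselves at the saddle point? The optimised structure has a C6-C3 bond order of 0.68 and a C6-N5 bond order of 0.44. C6-C3 has made 62% of its change in bond order. C6-N5 has made 59% of its change in bond order. The two forming and breaking bonds have made 61% of their change in bond order on average. The blind forecast that the transition state would be central does not hold: the transition state is late.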